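Start with what you can read off the drawing, the groups on and next to the reacting atoms, in `C[C:9](=O)[NH2:4].N/[CH:1]=[CH:8]\N>>C[C:9](=O)[CH:1](N)[CH:8](N)[NH2:4]`. The steps classed with this one are steps that start from two molecules, taken from a public data set and computed anew; they share one pattern of bonds with it: a carbon-carbon bond forms, a carbon-nitrogen bond forms, a carbon-nitrogen bond breaks and a carbon-carbon double bond becomes a single bond. The sorting looks at the changing bonds and at which of them share an atom, at nothing beyond in the molecules; the members hold up to 10 non-hydrogen atoms.

Now look closely at the two molecules. What is `C[C:9]([NH2:4])=O`? It is an amide: C9 is the carbonyl carbon, and it bears a methyl group, the carbonyl oxygen and the nitrogen N4, which carries two hydrogens. And what is `N/[CH:1]=[CH:8]\N`? It is an alkene with an amino group at each end of its double bond: C1 and C8 each bear one amino group and one hydrogen.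

Which bonds change, then? Between the amide carbon and its nitrogen, C9-N4 breaks. Between the amide carbon and the alkene, C9-C1 forms. Between the amide nitrogen and the other alkene carbon, N4-C8 forms. In the alkene, C8-C1 drops to a single bond. The amide is opened at its carbon-nitrogen bond, and its two ends attach across the double bond. Where do the four atoms stand at the saddle point? C9, C1, C8 and N4 form a ring of four atoms there.

What is new in the product, `C[C:9](=O)[CH:1](N)[CH:8](N)[NH2:4]`? C9 now bears C1 in place of N4, which makes it a ketone carbon. C1 now bears that acyl carbon beside its amino group, and C8 now bears two amino groups.

One level throughout, B3LYP-D3(BJ)/def2-SVP, geometries and harmonic frequencies included; 298.15 K, ideal gases at 1 atm each; in this class two molecules meet at the saddle point; each barrier is taken from the separated molecules. Zero-point energy, thermal enthalpy and entropy all change on the way up; the first two changes, and minus the temperature times the third, make the electronic barrier a free energy of activation. This step's barrier goes from 42.0 kcal/mol in electronic energy to 58.5 kcal/mol in free energy: by +16.5 kcal/mol. The entropy term alone comes to +16.0 kcal/mol: at the saddle point two molecules move as one unit, and free motion has turned into vibration. Among 210 steps of this class the correction runs from +12.6 kcal/mol to +15.5 kcal/mol in four cases of five, with +14.1 kcal/mol as its median; the step told here lies over that range. On a further step of the class add 14.1 kcal/mol to the electronic barrier and keep a margin of 1.5 kcal/mol: that held in at least four of five counted steps. Tried on this step: 42.0 kcal/mol and 14.1 kcal/mol add up to 56.1 kcal/mol; the calculation gives 58.5 kcal/mol: 2.4 kcal/mol off, outside the margin.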